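`C[Si](C)(C)CC[C:5]#[CH:6].C[S:7][OH:4]`

Let us start with what sits on each reacting atom. C5 and C6 are the two alkyne carbons. C6 is the terminal one and carries its own hydrogen, while C5 carries a two-carbon chain that ends in the trimethylsilyl group. In the partner, S7 bears a methyl group and O4, and O4 holds H4.

We write the step out in full: `C[Si](C)(C)CC[C:5]#[CH:6].C[S:7][OH:4]>>C[Si](C)(C)CC[C:5](=[CH2:6])[S@@:7](C)=[O:4]`.

The step drawn here, read from left to right, is a syn addition of a sulfenic acid to an alkyne over five centres, giving the vinyl sulfoxide.

Now we read the changes off the drawing. C6-H4 forms, C5-S7 forms and O4-H4 breaks, which makes two new bonds and one lost. S7 stays attached to O4 and to its methyl group, the S7-O4 bond goes from single to double, and the two alkyne carbons end up joined by a double bond. Five atoms take part: C5, C6, H4, O4 and S7.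

So what do we want to know? How high is the barrier of this step? From which point do we count it? And what becomes of that number when other levels of theory are applied to the same geometries?

One convention comes before any energy: read every energy as electronic energy at ωB97M-V/def2-TZVP on geometries from B3LYP-D3(BJ)/def2-SVP in the gas phase unless the sentence names something else, and every barrier as measured from the separated molecules. The saddle point then stands at a barrier of 12.5 kcal/mol in electronic energy above the separated molecules at ωB97M-V/def2-TZVP//B3LYP-D3(BJ)/def2-SVP in the gas phase.

The two molecules can also sit together as a complex, and that minimum gives us a second starting point. The same saddle point carries a barrier of 20.2 kcal/mol in electronic energy above the complex of the two partners at ωB97M-V/def2-TZVP//B3LYP-D3(BJ)/def2-SVP in the gas phase.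

Let us move to the level on which the geometries were optimised. How far apart do the two zeros lie there? Counted from the complex of the two partners the barrier in electronic energy at B3LYP-D3(BJ)/def2-SVP in the gas phase is 10.5 kcal/mol higher than counted from the separated molecules. One caution: in a basis of this size each partner borrows the other's basis functions once the two are close, which lowers the complex and the transition state by a few kcal/mol against the separated molecules (basis-set superposition).

Next we hold the structures still and change only the level of the energies. Across the whole set, the barrier in electronic energy above the separated molecules in the gas phase, always with the saddle point and the minima on both sides as optimised at B3LYP-D3(BJ)/def2-SVP, comes to 6.7 kcal/mol at B3LYP-D3(BJ)/def2-SVP, 8.2 kcal/mol at B3LYP-D3(BJ)/def2-TZVP, 12.3 kcal/mol at M06-2X/6-31G(d), 12.5 kcal/mol at ωB97X-D/def2-TZVP and 12.5 kcal/mol at ωB97M-V/def2-TZVP.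

We can take the shifts one at a time, each against the level of the geometries. Staying with one functional, in electronic energy in the gas phase, the change from B3LYP-D3(BJ)/def2-SVP to B3LYP-D3(BJ)/def2-TZVP//B3LYP-D3(BJ)/def2-SVP raises the barrier, counted from the separated molecules, by 1.5 kcal/mol. Next, in electronic energy in the gas phase, the change from B3LYP-D3(BJ)/def2-SVP to M06-2X/6-31G(d)//B3LYP-D3(BJ)/def2-SVP raises the barrier, counted from the separated molecules, by 5.6 kcal/mol. Finally, in electronic energy in the gas phase, the change from B3LYP-D3(BJ)/def2-SVP to ωB97X-D/def2-TZVP//B3LYP-D3(BJ)/def2-SVP raises the barrier, counted from the separated molecules, by 5.8 kcal/mol.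

Where does the step lead, then? We arrive at the vinyl sulfoxide.

The step has a reaction energy of -15.8 kcal/mol in electronic energy between the minima at the two ends of the path at B3LYP-D3(BJ)/def2-SVP in the gas phase.

The step shows a reaction energy of -23.3 kcal/mol in electronic energy between the minima at the two ends of the path at ωB97M-V/def2-TZVP//B3LYP-D3(BJ)/def2-SVP in the gas phase.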